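On seeing `CCNCC(C)O`, the forecaster pictured an amine that would hand a hydride to its own hydroxyl-bearing carbon while the molecule falls apart. The labelled reaction is `C[CH2:5][NH:7][CH2:8][CH:4](C)O>>C/[CH:5]=[NH+:7]/[CH2-:8].C[CH2:4]O`. Read off the drawing, H5 sits on C5, the carbon of the ethyl arm that is attached to N7. On the other arm, N7 is attached to the methylene carbon C8, and C8 is attached to C4, which carries the hydroxyl group and a methyl group. The C5-H5 bond breaks. The C4-H5 bond forms. The C4-C8 bond breaks. What leaves is `CCO`, and what remains is `[CH2-:8]/[NH+:7]=[CH:5]/C`, drawn with a positive formal charge on N7 and a negative one on C8.

The forecaster reasoned that the lone pair on nitrogen would push the hydride off C5 and that the electrons of the breaking carbon-carbon bond would stay on C8. It thought that nothing but the adjacent positive nitrogen would support this carbanion. Charge separation without a surrounding medium was expected to be very costly, so the step should be strongly uphill, and the barrier should lie above the cost of the products. Because the step should be so endothermic, the forecaster concluded that the transition state would be late. It expected the breaking bond from C5 to the hydrogen to be stretched beyond the forming bond from C4 to the same hydrogen. For the barrier, the forecaster thought of a cyclic hydride shift that would create separated charges.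

The geometry of the saddle point comes next. The reacting atoms H5, C5, N7, C8 and C4 close a ring of five atoms there. The hydrogen starts from a C5-H5 distance of 1.11 Å at the reactant end of the path, and the optimised saddle point has a C5-H5 distance of 1.32 Å at the transition state. The forecast of 1.42 Å for C5-H5 came out 0.10 Å too long, which counts as a hit. On the receiving side of the transfer, the same structure shows a C4-H5 distance of 1.50 Å, against a C4-H5 distance of 1.11 Å at the product end of the path. For this contact, the blind forecast of 1.32 Å for C4-H5 at the transition state came out 0.18 Å too short. The guess that C5-H5 would be stretched beyond C4-H5 does not hold: the forming bond is the longer of the two. The carbon-carbon bond of the hydroxyl-bearing arm begins with a C4-C8 distance of 1.54 Å at the reactant end of the path and stands at a C4-C8 distance of 2.66 Å at the transition state.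

How far has each bond come in electronic terms? A convention is needed here: the charges are IAO charges and the bond orders are of Wiberg's kind, in the IAO basis. For the hydrogen's old bond, C5-H5 has covered 42% of the way to its product bond order at the transition state, and for its new bond, C4-H5 has covered 42% of the way to its product bond order. For the bond between the two fragments, C4-C8 has covered 67% of the way to its product bond order. The two bonds to nitrogen show a bond order of 1.36 for C8-N7 and a bond order of 1.12 for C5-N7. On average the three forming and breaking bonds stand at 50% of their change in bond order. On the place of the saddle point along the path, the blind forecast that the transition state would be late does not hold: the saddle point is central.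

The charges can be followed atom by atom. C8 carries a charge of -0.14 e on C8 at the reactant end of the path and a charge of -0.26 e on C8 at the transition state. C4 goes from a charge of 0.09 e on C4 at the reactant end of the path to a charge of -0.07 e on C4 at the transition state.

The energies remain, and they need their convention: unless something else is named, an energy here is an electronic energy at B3LYP-D3(BJ)/def2-SVP in the gas phase, and a barrier is counted from the minimum at the reactant end of the path. Between the two ends, the calculation finds a 40.1 kcal/mol reaction energy in electronic energy between the minima at the two ends of the path at B3LYP-D3(BJ)/def2-SVP in the gas phase. Single points on the same geometries yield an 85.9 kcal/mol barrier in electronic energy above the minimum at the reactant end of the path at M06-2X/def2-TZVP//B3LYP-D3(BJ)/def2-SVP in the gas phase. A second functional returns an 86.7 kcal/mol barrier in electronic energy above the minimum at the reactant end of the path at ωB97M-V/def2-TZVP//B3LYP-D3(BJ)/def2-SVP in the gas phase. With the method of the geometry itself, the climb to the saddle point is a 78.6 kcal/mol barrier in electronic energy above the minimum at the reactant end of the path at B3LYP-D3(BJ)/def2-SVP in the gas phase. The blind forecast of 65.0 kcal/mol for the barrier in electronic energy above the minimum at the reactant end of the path at B3LYP-D3(BJ)/def2-SVP in the gas phase came out 13.6 kcal/mol too low. B3LYP-D3(BJ)/def2-SVP puts this step's reaction energy too low: on the same geometries ωB97M-V/def2-TZVP gives +48.2 kcal/mol.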